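In `C[c:4]1[n:8][n:3](Cc2ccccc2)[c:2](=O)[o:5]1>>C[C:4]#[N+:8][N-:3]Cc1ccccc1.O=[C:2]=[O:5]` the bonds to be broken are C4-O5 and N3-C2, and no bond is made between atoms that were apart. As drawn, from left to right, this step is a loss of carbon dioxide from a 1,3,4-oxadiazol-2(3H)-one to a nitrile imine.

What is the reactant, atom by atom? It is a five-membered ring, drawn in the sequence C4, N8, N3, C2, O5, with O5 joined back to C4. C4 bears a methyl group. N3 bears a benzyl group, a methylene linked to a phenyl ring. C2 bears a carbonyl oxygen outside the ring. N8 and O5 bear no substituent.

What does the break of C4-O5 mean for C4? C4 is left with two neighbours, the methyl carbon and N8, and C4-N8 rises to a triple bond. N8 carries a formal positive charge in the product.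

What does the break of N3-C2 mean for N3? N3 is left with the benzyl group and N8, and it carries a formal negative charge. The five-membered ring is gone, and N3 and N8 remain joined in an open chain that runs from the methyl group on C4 to the benzyl group on N3.

What becomes of the other two ring atoms? C2 and O5 stay bonded and depart as one molecule with the carbonyl oxygen. C2-O5 rises to a double bond, and C2 now bears two double bonds, one to O5 and one to the carbonyl oxygen.

Gas phase, electronic energies, barriers from the reactant at its lowest located minimum; the geometries come from B3LYP-D3(BJ)/def2-SVP. 53.3 kcal/mol at B3LYP-D3(BJ)/def2-SVP, 50.8 kcal/mol at B3LYP-D3(BJ)/def2-TZVP: this step's barrier moves by -2.5 kcal/mol between the two. The 54 steps of its class computed alike show -2.6 kcal/mol in the median for that change, eight of ten between -3.3 kcal/mol and -2.5 kcal/mol: this step lies at the upper edge of that span. For a next step of this class computed alike: add the class's median to the barrier at B3LYP-D3(BJ)/def2-SVP and allow for 0.7 kcal/mol: in eight of ten or more of these steps the sum lay that near the barrier at B3LYP-D3(BJ)/def2-TZVP. On this step itself 53.3 kcal/mol with the median added gives 50.7 kcal/mol, 0.1 kcal/mol from the 50.8 kcal/mol at B3LYP-D3(BJ)/def2-TZVP: within that allowance; taken as it is, the barrier at B3LYP-D3(BJ)/def2-SVP misses that at B3LYP-D3(BJ)/def2-TZVP by 2.5 kcal/mol; this step is one of the 54 steps counted.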